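The forecaster had before it only the drawn structures, the list of bonds that change, the level of theory, the medium and the boat arrangement that was asked for; no energy, no length and no bond order was available to it. The reactant `CO[C:1](=[CH2:8])[O:3][CH2:2]/[CH:5]=[CH:4]/OC(C)C` carries a methoxy group on C1, which is also joined to the methylene carbon C8 by a double bond and to O3 by a single bond. O3 leads on to C2, C5 and C4, and C4 bears the isopropoxy group. In the product `CO[C:1]([CH2:8][C@H:4](OC(C)C)[CH:5]=[CH2:2])=[O:3]` the bond C8-C4 forms, O3-C2 breaks, C1-O3 rises to a double bond, C2-C5 rises to a double bond, C8-C1 drops to a single bond and C5-C4 drops to a single bond. The six reacting atoms close a ring at the saddle point, in the boat form.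

The forecaster reasoned that the methoxy group on C1 would enrich the vinyl partner in electrons, and that this should bring the barrier down and pull the carbon-carbon contact closer. It reasoned that the isopropoxy group on C4 would support positive character there as the carbon-oxygen bond loosens, and that this should also bring the barrier down while stretching the forming bond. The forecaster judged that the two effects would cancel in the geometry and reinforce each other in the energy. The boat was expected to cost extra energy against a chair, and it should show a somewhat longer carbon-carbon contact. Both bonds were expected to stand about midway in their change, so the forecaster concluded that the transition state would be central.

The geometry comes before the energy. In the optimised saddle point the new carbon-carbon contact appears as C8-C4 measuring 2.62 Å at the transition state, against C8-C4 measuring 1.55 Å at the product end of the path. The blind forecast of 2.30 Å for C8-C4 at the transition state came out 0.32 Å too short. The carbon-oxygen bond starts with O3-C2 measuring 1.45 Å at the reactant end of the path, and the calculation finds O3-C2 measuring 2.00 Å at the transition state. For this second distance, the forecast of 1.95 Å for O3-C2 came out 0.05 Å too short, which counts as a hit.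

The height of the saddle point needs a convention: unless something else is named, an energy here is an electronic energy at ωB97X-D/def2-TZVP on geometries from B3LYP-D3(BJ)/def2-SVP in the gas phase, and a barrier is counted from the reactant at its lowest located minimum. The climb comes out as a barrier of 24.2 kcal/mol in electronic energy above the reactant at its lowest located minimum at ωB97X-D/def2-TZVP//B3LYP-D3(BJ)/def2-SVP in the gas phase. On the energy, the blind forecast of 27.0 kcal/mol for the barrier in electronic energy above the reactant at its lowest located minimum at ωB97X-D/def2-TZVP//B3LYP-D3(BJ)/def2-SVP in the gas phase came out 2.8 kcal/mol too high. The other side of the path lies at a reaction energy in electronic energy between the separate, relaxed molecules of the two sides at ωB97X-D/def2-TZVP//B3LYP-D3(BJ)/def2-SVP in the gas phase that comes to -32.0 kcal/mol.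

How far each bond has come is read from the electronic structure, where the charges are IAO charges and the bond orders are of Wiberg's kind, in the IAO basis, at B3LYP-D3(BJ)/def2-SVP. The two bonds of the list that form and break show a C8-C4 bond order of 0.20 at the transition state and an O3-C2 bond order of 0.36. In terms of progress, C8-C4 has made 21% of its change in bond order, whereas O3-C2 has made 59% of its change in bond order. Across the pair, the two forming and breaking bonds have made 40% of their change in bond order on average. As to the place of the saddle point on the path, the blind forecast that the transition state would be central does not hold: the transition state is early.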